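The two reactions as drawn are `[CH:7]#[N+:1][CH2-:9].C[Si](C)(C)O[CH:2]=[CH2:3]>>C[Si](C)(C)O[C@@H:2]1[CH:7]=[N:1][CH2:9][CH2:3]1` for the trimethylsiloxy member and `[CH:7]#[N+:1][CH2-:9].N#CC[CH:2]=[CH2:3]>>N#CC[C@H:2]1[CH:7]=[N:1][CH2:9][CH2:3]1` for the cyanomethyl member. As drawn, from left to right, either reaction is a 1,3-dipolar cycloaddition of a nitrile ylide to an alkene.

The single change between the two structures is the group on C2: the trimethylsiloxy member carries an oxygen there, bonded in turn to a silicon with three methyl groups, and the cyanomethyl member carries a methylene carbon bonded to a cyano group. This group sits directly on C2, a reacting atom that gains a bond in each reaction. The other partner is the same in both members: a nitrile ylide, in which C7 bears one hydrogen and a triple bond to N1, N1 bears a formal positive charge, and the methylene carbon C9 bears a formal negative charge. The alkene in each member joins C2 by a double bond to the terminal methylene carbon C3. In both reactions two bonds form, C7-C2 and C9-C3, and none is drawn as breaking. C2-C3 drops to a single bond. Each product is a five-membered ring of C2, C7, N1, C9 and C3, with a double bond between C7 and N1, and the varied group stays on C2, next to C7.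

At 1.0 kcal/mol or less a gap counts as too close to call; the zero of both barriers is the separated molecules; both kinds of energy are computed on one set of geometries, optimised at B3LYP-D3(BJ)/def2-SVP, with the harmonic frequencies from there; every barrier below is computed at B3LYP-D3(BJ)/def2-SVP in the gas phase; the free energies are for 298.15 K, each molecule taken as an ideal gas at 1 atm; two freely moving molecules have become one body at the saddle point, which trades translation and rotation for vibration, and the free energy counts this trade where the electronic energy does not. The barriers in electronic energy are 7.2 kcal/mol for the trimethylsiloxy member and 2.4 kcal/mol for the cyanomethyl member: the two lie 4.8 kcal/mol apart, and the cyanomethyl member has the lower barrier. The trimethylsiloxy member's barrier stands at 20.8 kcal/mol and the cyanomethyl member's at 15.7 kcal/mol in free energy; the cyanomethyl member's is the lower by 5.1 kcal/mol. With the change of the kind of energy the trimethylsiloxy member's barrier moves by +13.6 kcal/mol and the cyanomethyl member's by +13.3 kcal/mol; with its sign, as the cyanomethyl member's barrier less the trimethylsiloxy member's, the gap reads -4.8 kcal/mol and then -5.1 kcal/mol: a move of 0.3 kcal/mol. Across 84 counted pairs of 96 reactions in this class, barriers move by 13.1 kcal/mol in the median, gaps by 0.3 kcal/mol, each taken without its sign; in eight of ten pairs the gap moves by 0.7 kcal/mol at most; where the gap is called in electronic energy, in 57 pairs, the order holds in free energy in 55, turns in none and is too close to call in 2; this pair is one of those counted. When a further pair of the class is taken up, the gap in electronic energy stands for the gap in free energy, give or take 0.7 kcal/mol in eight cases of ten; a barrier by itself moves by 13.1 kcal/mol in the median, at least twice as far as a gap (0.3 kcal/mol); these numbers leave aside how near the harmonic treatment comes to the truth. Worked on this pair: a move of 0.3 kcal/mol, within the allowance of 0.7 kcal/mol; the order of the two holds, with the cyanomethyl member the lower in electronic energy as in free energy.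

How often such an estimate holds was counted on some computed cases of the class; for further cases it may hold less often.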